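Look first at what sits on the reacting atoms. The diene `Br[C:3]([CH:4]=[CH2:6])=[CH2:5]` carries a bromine on C3, next to the methylene end C5; its other end, C6, hangs on C4. The ring partner `O=C1CC[CH:7]=[C:2]1Br` is a five-membered ring in which C2 bears a bromine and stands beside the carbonyl carbon, while C7 bears a hydrogen. Two new bonds, C6-C2 and C5-C7, give `O=C1CC[C@@H]2CC(Br)=CC[C@]12Br`, and the reacting atoms form a ring of six at an endo transition state.

How high would you place the climb with no computer at hand? The forecaster reasoned that the conjugated ketone makes the ring partner electron-poor and that this should ease the reaction. It thought that the bromine on C2 would encumber the bond to a carbon that ends up quaternary. It judged, probably mistakenly, that the bromine on C3 sits in a poor electronic orientation toward the enone (joining C5 to C7 is the usually favoured orientation), so it expected a barrier somewhat above that of a plain diene with an enone. For the reaction energy, the forecaster reasoned that trading two pi bonds for two sigma bonds should release much energy, but that the quaternary ring fusion would take some of it back.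

Now to the numbers, and a convention comes before them: what follows is electronic energy at ωB97M-V/def2-TZVP on geometries from B3LYP-D3(BJ)/def2-SVP in the gas phase wherever nothing else is named, with each barrier counted from the separated molecules. For the saddle point the calculation gives a barrier in electronic energy above the separated molecules at ωB97M-V/def2-TZVP//B3LYP-D3(BJ)/def2-SVP in the gas phase that comes to 19.1 kcal/mol. On that height, the blind forecast of 26.0 kcal/mol for the barrier in electronic energy above the separated molecules at ωB97M-V/def2-TZVP//B3LYP-D3(BJ)/def2-SVP in the gas phase was 6.9 kcal/mol too high. The product side shows a reaction energy of -45.6 kcal/mol in electronic energy between the separate, relaxed molecules of the two sides at ωB97M-V/def2-TZVP//B3LYP-D3(BJ)/def2-SVP in the gas phase. The blind forecast of -34.0 kcal/mol for the reaction energy in electronic energy between the separate, relaxed molecules of the two sides at ωB97M-V/def2-TZVP//B3LYP-D3(BJ)/def2-SVP in the gas phase was 11.6 kcal/mol too high.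

Is that one number the barrier? It is one of several. Step through the kinds of energy: going from electronic energy to electronic energy with zero-point energy at B3LYP-D3(BJ)/def2-SVP in the gas phase raises the barrier, counted from the separated molecules, by 1.7 kcal/mol. Next, going from electronic energy to enthalpy at B3LYP-D3(BJ)/def2-SVP in the gas phase raises the barrier, counted from the separated molecules, by 1.1 kcal/mol. With the free energy, going from electronic energy to free energy (harmonic, 1 atm) at B3LYP-D3(BJ)/def2-SVP in the gas phase raises the barrier, counted from the separated molecules, by 15.5 kcal/mol. The standard state of a free energy for dissolved species is a fixed reference concentration of one mole per litre in place of a reference pressure. With that state and the low modes treated after Grimme, you arrive at a barrier in free energy (low modes after Grimme, 1 M) above the separated molecules at ωB97M-V/def2-TZVP//B3LYP-D3(BJ)/def2-SVP in the gas phase that comes to 33.3 kcal/mol.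

From where do you count? The two partners can also form a complex, and from there you find a barrier in electronic energy above the complex of the two partners at ωB97M-V/def2-TZVP//B3LYP-D3(BJ)/def2-SVP in the gas phase that comes to 24.1 kcal/mol.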